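In the alkene `CC(C)O[CH:1]=[C:4](C)C`, the two carbons of the double bond differ: C1 carries one hydrogen and, through oxygen, an isopropoxy group, and C4 carries two methyl groups and no hydrogen. The second molecule, `[CH:2]#[N+:5][S-:9]`, has three heavy atoms in a row: C2, which holds one hydrogen, is triply bonded to N5, which bears the positive formal charge, and N5 is bonded to S9, which bears the negative one. Both ends of that chain bond to the alkene, and there are two ways of pairing them. One pairing, drawn as `[CH:2]#[N+:5][S-:9].CC(C)O[CH:1]=[C:4](C)C>>CC(C)O[C@H:1]1[S:9][N:5]=[CH:2][C:4]1(C)C`, has C2-C4 form and S9-C1 form; it goes by the name methyl-bearing carbon at carbon path. The other pairing, drawn as `[CH:2]#[N+:5][S-:9].CC(C)O[CH:1]=[C:4](C)C>>CC(C)O[C@H:1]1[CH:2]=[N:5][S:9][C:4]1(C)C`, has C2-C1 form and S9-C4 form; it goes by the name methyl-bearing carbon at sulfur path. Each product is a five-membered ring. Along both paths C1-C4 drops to a single bond, and C2-N5, drawn triple in the reactant, stands as a double bond in the product. The products differ in what sits beside sulfur: in `CC(C)O[C@H:1]1[S:9][N:5]=[CH:2][C:4]1(C)C` S9 is bonded to the carbon bearing the isopropoxy group, and in `CC(C)O[C@H]1C=NSC1(C)C` it is bonded to the carbon bearing the two methyl groups.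

From these structures alone, one would expect the oxygen on C1 to push electron density through the double bond onto C4, and the filled orbital of the alkene should be concentrated at that terminus. The forecaster reasoned that the empty orbital of the other molecule would be concentrated on C2, with S9 as the soft, nucleophilic end. The forecaster argued that this orbital match would join C2 to C4 and S9 to C1. The two methyl groups on C4 should work against that union. A new carbon-carbon bond at C4 was expected to be more demanding than a long, soft carbon-sulfur bond there. The forecaster judged that the methyl groups would reduce the electronic preference without reversing it. The forecaster expected that the path joining C2 to C4 would have the lower barrier, and it guessed a value for the gap between the two.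

What follows is electronic energy at ωB97M-V/def2-TZVP on geometries from B3LYP-D3(BJ)/def2-SVP in the gas phase wherever nothing else is named, with each barrier counted from the separated molecules. The blind forecast that the methyl-bearing carbon at carbon path would have the lower barrier holds: the barrier in electronic energy above the separated molecules at ωB97M-V/def2-TZVP//B3LYP-D3(BJ)/def2-SVP in the gas phase on the methyl-bearing carbon at carbon path, 7.5 kcal/mol, is lower than that on the methyl-bearing carbon at sulfur path, 15.2 kcal/mol. The size of that gap comes next: the blind forecast of 2.5 kcal/mol for the gap by which the methyl-bearing carbon at carbon path would lie below the other, both barriers taken in electronic energy above the separated molecules at ωB97M-V/def2-TZVP//B3LYP-D3(BJ)/def2-SVP in the gas phase, came out 5.2 kcal/mol too small.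

The forming bonds at each saddle point are the next thing to read, one path at a time. Bond orders are Wiberg bond orders in the IAO basis, at B3LYP-D3(BJ)/def2-SVP. The saddle point joining C2 to C4 shows C2-C4 at 2.15 Å and S9-C1 at 3.14 Å at the transition state of the methyl-bearing carbon at carbon path. On average the two forming bonds stand at 25% of their change in bond order. Turning to the rival pairing, its saddle point has C2-C1 at 2.19 Å and S9-C4 at 2.88 Å at the transition state of the methyl-bearing carbon at sulfur path. On average the two forming bonds stand at 28% of their change in bond order.

The two paths can now be set side by side. The methyl-bearing carbon at carbon path is favoured over the methyl-bearing carbon at sulfur path, of the paths computed, and the barrier in electronic energy above the separated molecules at ωB97M-V/def2-TZVP//B3LYP-D3(BJ)/def2-SVP in the gas phase of the methyl-bearing carbon at carbon path lies 7.7 kcal/mol below that of the methyl-bearing carbon at sulfur path.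

How far has bond formation come at the two saddle points? The mean share of their change in bond order that the two forming bonds have made at the transition state of the methyl-bearing carbon at sulfur path, 28%, and that at the transition state of the methyl-bearing carbon at carbon path, 25%, are about the same, and the transition state is early in both paths. The balance between the two forming bonds is a separate question. The synchronicity at the transition state of the methyl-bearing carbon at sulfur path, 0.84, is larger than that at the transition state of the methyl-bearing carbon at carbon path, 0.70.

At the other end of each path lie the two ring products. The reaction energy in electronic energy between the separate, relaxed molecules of the two sides at ωB97M-V/def2-TZVP//B3LYP-D3(BJ)/def2-SVP in the gas phase on the methyl-bearing carbon at sulfur path, -48.0 kcal/mol, is higher than that on the methyl-bearing carbon at carbon path, -51.8 kcal/mol.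

The two barriers can also be read at the level of the geometries themselves. The barrier in electronic energy above the separated molecules at B3LYP-D3(BJ)/def2-SVP in the gas phase on the methyl-bearing carbon at sulfur path, 9.7 kcal/mol, is higher than that on the methyl-bearing carbon at carbon path, 1.8 kcal/mol.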